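The drawn structures already place the substituents around the reacting atoms. In the diene `C/[CH:1]=[CH:7]/[CH:8]=[CH:9]/C` each terminus, C1 and C9, carries a methyl group, and C7 and C8 stand between these two ends. In the aldehyde `Fc1cc(F)cc([CH:5]=[O:3])c1` the carbonyl carbon C5 carries a hydrogen and a phenyl ring with fluorine at both meta positions, while O3 is bound to C5 alone. The reaction as drawn is `C/[CH:1]=[CH:7]/[CH:8]=[CH:9]/C.Fc1cc(F)cc([CH:5]=[O:3])c1>>C[C@H:1]1[CH:7]=[CH:8][C@@H:9](C)[O:3][C@H:5]1c1cc(F)cc(F)c1`. The diene end C1 meets the carbonyl carbon C5, and the other end C9 meets the oxygen O3. C1-C5 forms and C9-O3 forms. The product ring has six members: C1, C7, C8, C9, O3 and C5. C7-C8 rises to a double bond. C1-C7 drops to a single bond, C8-C9 drops to a single bond, and C5-O3 drops to a single bond.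

Both paths make these same two bonds. They go by the names endo and exo, and their products differ in the configuration at C5: `C[C@@H]1C=C[C@H](C)[C@H](c2cc(F)cc(F)c2)O1` on the endo path and `C[C@@H]1C=C[C@H](C)[C@@H](c2cc(F)cc(F)c2)O1` on the exo path.

The forecaster mistakenly reasoned that the aryl ring would be only weakly conjugated with the carbonyl group, though in this aldehyde the two can lie coplanar and are conjugated as in an ordinary benzaldehyde. It thought that the two fluorines would leave the pi system of that ring poor in electrons, and that the endo arrangement would offer limited stabilisation. The forecaster argued that the endo path would bring the aryl ring near the methyl groups on C1 and C9. It reasoned that these methyl groups would penalise the endo arrangement. The forecaster thought that contact between the ring and the diene would partly offset this penalty. The forecaster expected that the exo path would have the lower barrier. It expected that the gap between the two barriers would be small.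

Energies are given in electronic energy at ωB97M-V/def2-TZVP//B3LYP-D3(BJ)/def2-SVP in the gas phase and a barrier is counted from the separated molecules, unless something else is named. On the ordering of the two barriers, the blind forecast that the exo path would have the lower barrier does not hold: the barrier in electronic energy above the separated molecules at ωB97M-V/def2-TZVP//B3LYP-D3(BJ)/def2-SVP in the gas phase on the exo path, 23.1 kcal/mol, is higher than that on the endo path, 20.5 kcal/mol. The blind forecast of 1.3 kcal/mol for the gap by which the exo path would lie below the other, both barriers taken in electronic energy above the separated molecules at ωB97M-V/def2-TZVP//B3LYP-D3(BJ)/def2-SVP in the gas phase, came out 3.9 kcal/mol too large.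

Next come the saddle points themselves, the structures that carry these barriers. In each of them the reacting atoms form a ring of six atoms, with C1-C5 and C9-O3 as the two links under construction. Along the endo path the calculation arrives at lengths of 2.08 Å for C1-C5 and 1.95 Å for C9-O3 at the endo transition state. The exo path arrives at lengths of 2.13 Å for C1-C5 and 1.94 Å for C9-O3 at the exo transition state.

How far have the new bonds come at each saddle point? Bond orders are Wiberg bond orders in the IAO basis, at B3LYP-D3(BJ)/def2-SVP. In these terms, C1-C5 and C9-O3 are about equally far along at the endo transition state, and C1-C5 and C9-O3 are about equally far along at the exo transition state. As for the position along the reaction coordinate, the transition state is central in both paths.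

What, then, can be said of the two structures side by side? The two paths are about the same in the C9-O3 distance, the share of its change in bond order that C1-C5 has made and the share of its change in bond order that C9-O3 has made, all at the transition state. The distance that remains to compare is the new carbon-carbon link: C1-C5 at the exo transition state, 2.13 Å, is longer than that bond at the endo transition state, 2.08 Å.

Now the verdict on the two paths: the barrier in electronic energy above the separated molecules at ωB97M-V/def2-TZVP//B3LYP-D3(BJ)/def2-SVP in the gas phase of the endo path lies 2.6 kcal/mol below that of the exo path. The endo path is favoured over the exo path, of the paths computed.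

The two product sides can be set against each other as well, and here the reaction energy in electronic energy between the separate, relaxed molecules of the two sides at ωB97M-V/def2-TZVP//B3LYP-D3(BJ)/def2-SVP in the gas phase on the exo path, -24.9 kcal/mol, is higher than that on the endo path, -26.1 kcal/mol. A second view of the two transition states comes with the method used for the geometries, where the barrier in electronic energy above the separated molecules at B3LYP-D3(BJ)/def2-SVP in the gas phase on the exo path, 18.2 kcal/mol, is higher than that on the endo path, 16.0 kcal/mol.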